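Let us start with what you can read off the two molecules as drawn. The first is `Br[C:9]([CH:2]=[CH2:5])=[CH2:4]`: four carbons in a row, C5, C2, C9 and C4, with two double bonds and a bromine on the inner carbon C9. The second is `O=[N+]([O-])[CH:7]=[CH2:8]`: one carbon-carbon double bond, C7-C8, with a nitro group on C7 and a plain methylene end at C8. Both ends of the four-carbon chain, C5 and C4, are methylene ends as well.

What has to happen to reach `O=[N+]([O-])[C@H:7]1[CH2:5][CH:2]=[C:9](Br)[CH2:4][CH2:8]1`? C5-C7 forms and C4-C8 forms. C5-C2, C9-C4 and C7-C8 each drop to a single bond, and C2-C9 rises to a double bond. The product is a ring of six carbons, with the bromine still on C9 and the nitro group still on C7. Where do these groups end up with respect to the new bonds? The carbon that bears the nitro group joins C5, the chain end that lies two bonds away from the carbon with the bromine; C8 joins C4, the direct neighbour of C9.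

At the saddle point the reacting atoms form a ring of six atoms, and its shape is exo. Its geometry, like those of the minima on both sides, was optimised at B3LYP-D3(BJ)/def2-SVP in the gas phase; the other two levels are single points on those geometries.

Now the open questions. How high is the barrier, and how far does the number you quote depend on the level you name with it? You need a convention before any energy: what follows is electronic energy at B3LYP-D3(BJ)/def2-SVP in the gas phase wherever nothing else is named, with each barrier counted from the separated molecules.

Take the shifts before the barriers themselves. Keep the basis set and exchange the functional: in electronic energy in the gas phase, the change from B3LYP-D3(BJ)/def2-SVP to PBE0-D3(BJ)/def2-SVP//B3LYP-D3(BJ)/def2-SVP lowers the barrier, counted from the separated molecules, by 1.7 kcal/mol. Then go to the third level, which differs in functional and in basis set: in electronic energy in the gas phase, the change from B3LYP-D3(BJ)/def2-SVP to ωB97X-D/def2-TZVP//B3LYP-D3(BJ)/def2-SVP raises the barrier, counted from the separated molecules, by 7.3 kcal/mol.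

And the barriers, in the same order of levels? Here they are side by side: on the geometries optimised at B3LYP-D3(BJ)/def2-SVP, the saddle point's and those of the minima on both sides, the barrier in electronic energy above the separated molecules in the gas phase comes to 7.9 kcal/mol at B3LYP-D3(BJ)/def2-SVP, 6.2 kcal/mol at PBE0-D3(BJ)/def2-SVP and 15.2 kcal/mol at ωB97X-D/def2-TZVP.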